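`C[C:10]([CH3:4])=[C:9](C)[CH-:6][N+:2]#[C:8]C#N>>C[C:10](=[CH2:4])/[C:9](C)=[CH:6]\[N:2]=[CH:8]\C#N`

`C[C:10]([CH3:4])=[C:9](C)[CH-:6][N+:2]#[C:8]c1ccccc1F>>C[C:10](=[CH2:4])/[C:9](C)=[CH:6]\[N:2]=[CH:8]\c1ccccc1F`

Read from left to right, both reactions drawn here are of one class: each is a [1,6] shift of hydrogen from a methyl group, cis to the dipole on the far carbon of the vinyl group, to the nitrile carbon of a C-vinyl nitrile ylide, giving a 2-azatriene.

Same in both: the whole chain from the methyl carbon C4 through to C8, and every bond change along it. C10 carries C4 and a second methyl group, and it is double-bonded to C9. C9 has a methyl group of its own and is singly bonded to C6, which bears one hydrogen and the formal negative charge. Then comes the nitrile unit, with the formal positive charge on N2 and C8 at the far end. H4 starts as one of the hydrogens on C4.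

As drawn, one bond breaks and one forms: H4-C4 breaks and H4-C8 forms. Along the carbon chain, C4-C10 rises to a double bond, C10-C9 drops to a single bond and C9-C6 rises to a double bond; in the nitrile unit, N2-C8 drops from a triple to a double bond.

The one change between the reactions sits on C8, directly on an atom that takes a new bond. The cyano member has a cyano group there. The 2-fluorophenyl member has a benzene ring there, attached through one ring carbon, with fluorine on the neighbouring ring carbon.

Each product is an open chain with no formal charges. C4 is now a methylene end on C10, which keeps its methyl group, and C8 carries the former H4 alongside the group that differs between the members.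

Both members' barriers are counted from the reactant at its lowest located minimum; the kind of energy and the level stay the same throughout: electronic energy, at B3LYP-D3(BJ)/def2-SVP; no structure is optimised anew in the solvent model: the geometries are the gas-phase ones; two barriers that lie 1.0 kcal/mol or less apart count as too close to call.

The barriers in the gas phase are 13.9 kcal/mol for the cyano member and 12.0 kcal/mol for the 2-fluorophenyl member; between the two lies a gap of 1.9 kcal/mol, the 2-fluorophenyl member being the lower.

In a conductor-like polarizable continuum model of acetonitrile the calculation gives 15.4 kcal/mol for the cyano member and 13.0 kcal/mol for the 2-fluorophenyl member; between the two lies a gap of 2.4 kcal/mol, the 2-fluorophenyl member being the lower.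

Between the gas phase and the conductor-like model of acetonitrile the two barriers move by +1.5 kcal/mol (the cyano member) and +1.0 kcal/mol (the 2-fluorophenyl member); the gap between the two, counted as the 2-fluorophenyl member's barrier less the cyano member's, changes from -1.9 kcal/mol to -2.4 kcal/mol, by 0.5 kcal/mol.

For the 123 pairs counted in this class, which 113 reactions make up, barriers move by 1.1 kcal/mol in the median, gaps by 0.2 kcal/mol, each taken without its sign; in eight of ten pairs the gap moves by 0.6 kcal/mol at most; the order that is called in the gas phase, in 40 pairs, stands in the conductor-like model of acetonitrile in 33, is turned round in none and is too close to call in 7; this pair is among those counted.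

If a further pair of this class is in question, the estimate of the gap in the conductor-like model of acetonitrile is the gap in the gas phase, to within 0.6 kcal/mol in eight cases of ten; a barrier by itself moves by 1.1 kcal/mol in the median, at least twice as far as a gap (0.2 kcal/mol); these numbers are on the change of medium alone, not on how true the continuum model is.

Worked on this pair: a move of 0.5 kcal/mol, within the allowance of 0.6 kcal/mol; and the order stands: the lower barrier is the 2-fluorophenyl member's in the gas phase and in the conductor-like model of acetonitrile.

How often such an estimate holds was counted on some computed cases of the class; for further cases it may hold less often.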